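A: One reactant, two channels. Written for channel 2 it is `[H]/N=[CH:3]/[C:4](C(C)=N)=[N:9]\[H]`, and for channel 1 the same molecule carries the labels `[H]/N=[C:3]([C:7](C)=N)\[CH:4]=[N:9]\[H]`. Note that the labels C3 and C4 change places between the two drawings.
B: What does each channel do with it?
A: In both, a three-membered ring of two carbons and one nitrogen appears in the product, and the bond C3-N9 forms. The difference is the group that shifts between the two carbons. In channel 2, `[H]/N=[CH:3]/[C:4](C(C)=N)=[N:9]\[H]>>[H]/N=[C:3]1\[NH:9][CH:4]1/C(C)=N/[H]`, it is a hydrogen: C3-H3 breaks and C4-H3 forms. In channel 1, `[H]/N=[C:3]([C:7](C)=N)\[CH:4]=[N:9]\[H]>>[H]/N=[C:7](\C)[CH:4]1[NH:9]/[C:3]1=N/[H]`, it is the carbon of the methyl-bearing imine group: C7-C3 breaks and C4-C7 forms.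
B: And C4-N9?
A: Drawn double in the reactant, it drops to a single bond in each product.
B: The products, `[H]/N=[C:3]1\[NH:9][CH:4]1/C(C)=N/[H]` and `[H]/N=[C:7](\C)[CH:4]1[NH:9]/[C:3]1=N/[H]`, have the same atoms bonded to each other, as drawn. Three questions, then. How far apart are the reacting atoms at each saddle point? Has the ring bond come as far as the shift? How high is each barrier?
A: The reacting atoms form a ring of four atoms in both channels. For channel 2 the saddle-point geometry has 1.26 Å for C4-H3 and 2.49 Å for C3-N9 and 1.62 Å for C3-H3 at the transition state of channel 2.
B: Before any word on how far a bond has come, name the scheme.
A: Here the bond orders are of Wiberg's kind, in the IAO basis and the charges are IAO charges, at B3LYP-D3(BJ)/def2-SVP on the data set's geometries. With that, at the transition state of channel 2, C4-H3 is further along than C3-N9, and C3-H3 is further along than C3-N9 at the transition state of channel 2.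
B: Now the carbon shift.
A: The geometry of channel 1 shows 1.79 Å for C4-C7 and 2.43 Å for C3-N9 and 2.16 Å for C7-C3 at the transition state of channel 1. Again for the ring bond: C4-C7 is further along than C3-N9 at the transition state of channel 1, and C7-C3 is further along than C3-N9 at the transition state of channel 1.
B: Where does each saddle point stand between its two sides?
A: By the computed bond changes, the transition state is central in both channels.
B: Then the energies. State the convention.
A: In what we quote, energies are given in electronic energy at B3LYP-D3/TZVP in the gas phase, unless something else is named, and a barrier is counted from the reactant as the data set optimised it on its own. The energies are the RGD1 data set's own, at B3LYP-D3/TZVP; the set assigned each saddle point to its reaction with a trained classifier and reports no path followed from any of them at a DFT level; bond orders and charges are ours, at B3LYP-D3(BJ)/def2-SVP on the data set's geometries.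
B: How high, each?
A: Side by side, the barrier in electronic energy at B3LYP-D3/TZVP in the gas phase (above the reactant as the data set optimised it on its own) on channel 1, 75.7 kcal/mol, and that on channel 2, 76.3 kcal/mol, are about the same.
B: And the reaction energies?
A: Likewise, the reaction energy in electronic energy at B3LYP-D3/TZVP in the gas phase (between the molecules of the two sides, each as the data set optimised it on its own) on channel 1, 15.8 kcal/mol, and that on channel 2, 15.8 kcal/mol, are about the same.
B: What sets the two saddle points apart, then? Take the shared ring bond.
A: For that distance, C3-N9 at the transition state of channel 2, 2.49 Å, is longer than that bond at the transition state of channel 1, 2.43 Å.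
B: The charges on the three ring atoms?
A: On the nitrogen, the charge on N9 at the transition state of channel 1, -0.66 e, and that at the transition state of channel 2, -0.65 e, are about the same. On the carbon that gives up the shifting group, the charge on C3 at the transition state of channel 1, 0.22 e, is more negative than that at the transition state of channel 2, 0.25 e. On the carbon that receives it, the charge on C4 at the transition state of channel 2, 0.04 e, is more positive than that at the transition state of channel 1, -0.01 e.
B: And the shifting atoms themselves?
A: The calculation has H3 with a charge of 0.13 e at the transition state of channel 2, against C7 with a charge of 0.23 e at the transition state of channel 1.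
B: The gap between the barriers?
A: As computed, the barrier in electronic energy at B3LYP-D3/TZVP in the gas phase (above the reactant as the data set optimised it on its own) of channel 2 and that of channel 1 lie 0.6 kcal/mol apart, which counts as about the same.
B: The verdict?
A: On the electronic energies, channel 1 and channel 2 lie too close to name a winner.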